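Let us put on the board what the forecaster could see, and what it could not see. It had the drawn reaction, `[H]/N=[CH:8]\[CH2:7][CH2:3][NH:2]N>>[CH2:7]=[CH2:3].[H]/N=[CH:8]\[NH:2]N`, the list of bonds that change, the level and the medium. It had no number from any calculation.

We read the drawing ourselves. In the reactant `[H]/N=[CH:8]\[CH2:7][CH2:3][NH:2]N` the imine carbon C8 is bonded to the methylene C7, C7 to the methylene C3, and C3 to the nitrogen N2, which carries a terminal amino group. In the products, C7 and C3 stand alone as `[CH2:7]=[CH2:3]`, and N2 is bonded to C8 in `[H]/N=[CH:8]\[NH:2]N`. So N2-C8 forms, C7-C8 breaks, C3-N2 breaks, and C3-C7 rises to a double bond. The reacting atoms N2, C3, C7 and C8 make a ring of four atoms at the transition state.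

Now the reasoning from the structures alone. The forecaster reasoned that a four-centre rearrangement with no hydrogen shuttling would be electronically disfavoured, so it expected the barrier to be high. The forecaster argued that the two-carbon fragment would have to be expelled before the product is at ease, so both breaking bonds should be well stretched. It expected the carbon-carbon bond to be the somewhat longer of the two. The forecaster judged that the bonds given up and the bonds won should roughly balance in energy, so it expected a transition state neither early nor late.

We turn to the geometry at the saddle point. The calculation gives N2-C8 at 1.56 Å and C7-C8 at 2.14 Å and C3-N2 at 1.77 Å at the transition state. For the electronic side we need a convention: charges are IAO charges and bond orders are Wiberg bond orders in the IAO basis, at B3LYP-D3(BJ)/def2-SVP on the data set's geometries. With that, the calculation gives an N2-C8 bond order of 0.82 at the transition state, a C7-C8 bond order of 0.38 and a C3-N2 bond order of 0.60. The ethylene bond in the making shows a C3-C7 bond order of 1.27. On how far each has come: N2-C8 has made 70% of its change in bond order, and C3-N2 has made 41% of its change in bond order. For the remaining bond, C7-C8 has made 63% of its change in bond order. Over the set, the three forming and breaking bonds have made 58% of their change in bond order on average.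

Next we ask how high the saddle point stands. A word on convention: what follows is electronic energy at B3LYP-D3/TZVP in the gas phase wherever nothing else is named, with each barrier counted from the reactant as the data set optimised it on its own. The energies are the RGD1 data set's own, at B3LYP-D3/TZVP; the set assigned the saddle point to this reaction with a trained classifier and reports no path followed from it at a DFT level; bond orders and charges are ours, at B3LYP-D3(BJ)/def2-SVP on the data set's geometries. For the forward direction the calculation gives a barrier of 69.1 kcal/mol in electronic energy at B3LYP-D3/TZVP in the gas phase (above the reactant as the data set optimised it on its own). Between the two sides it gives a reaction energy of 10.1 kcal/mol in electronic energy at B3LYP-D3/TZVP in the gas phase (between the molecules of the two sides, each as the data set optimised it on its own). At this level, then, the calculation puts the separate products uphill of the rough balance in energy that was forecast. For the way back it gives a 59.0 kcal/mol reverse barrier in electronic energy at B3LYP-D3/TZVP in the gas phase (above the separate products, each as the data set optimised it on its own).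

Now we go through the guesses one at a time. On the height: the blind forecast of 55.0 kcal/mol for the barrier in electronic energy at B3LYP-D3/TZVP in the gas phase (above the reactant as the data set optimised it on its own) came out 14.1 kcal/mol too low. On the carbon-carbon bond that breaks: the blind forecast of 2.20 Å for C7-C8 at the transition state came out 0.06 Å too long, which counts as a hit. On the carbon-nitrogen bond that breaks: the forecast of 2.00 Å for C3-N2 came out 0.23 Å too long. On where the saddle point sits: the blind forecast that the transition state would be central holds: the saddle point is central.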